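I look at the drawing first: `FC(F)(F)c1cccc(-[c:7]2[n:4][n:11][cH:5][n:10][n:3]2)c1.[CH:2]#[CH:9]>>FC(F)(F)c1cccc([C@@:7]23[N:4]=[N:11][C@@H:5]([N:10]=[N:3]2)[CH:9]=[CH:2]3)c1`. C7 carries the aryl ring, and that ring holds a trifluoromethyl group in the meta position. C5 carries one hydrogen. C2 and C9 each carry one hydrogen too. The left-hand ring has six atoms, four nitrogens and two carbons.

I read off the changes next. C7-C2 forms. C5-C9 forms. N3-N10 and N4-N11 each rise to a double bond, and C2-C9 drops from a triple to a double bond. All four nitrogens stay in the product.

As drawn, from left to right, this step is a Diels-Alder reaction of an azine with an alkyne.

Now I need the forecaster's line of thought. The forecaster reasoned that the electron-poor ring should suit an unactivated partner. The forecaster expected the trifluoromethyl group to shave a little off the barrier. The forecaster judged acetylene a poor donor, and it expected the barrier to stay above that of an electron-rich olefin. The forecaster reasoned that the gain from the new sigma bonds would be paid for with one alkyne pi bond and the stabilization of the ring. It expected a clearly downhill step, but it thought the release should stay undramatic.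

Time to commit to a convention. The level is ωB97M-V/def2-TZVP//B3LYP-D3(BJ)/def2-SVP in the gas phase, the energies are given in electronic energy and a barrier is counted from the separated molecules, unless something else is named.

For the climb I write down a 17.2 kcal/mol barrier in electronic energy above the separated molecules at ωB97M-V/def2-TZVP//B3LYP-D3(BJ)/def2-SVP in the gas phase. On the height of this climb, the blind forecast of 23.0 kcal/mol for the barrier in electronic energy above the separated molecules at ωB97M-V/def2-TZVP//B3LYP-D3(BJ)/def2-SVP in the gas phase lies 5.8 kcal/mol over the calculated value.

Where does the count start? The two partners can also meet first and form a complex. Starting there, I get a 20.9 kcal/mol barrier in electronic energy above the complex of the two partners at ωB97M-V/def2-TZVP//B3LYP-D3(BJ)/def2-SVP in the gas phase. Counted from the complex of the two partners the barrier in electronic energy at B3LYP-D3(BJ)/def2-SVP in the gas phase is 4.8 kcal/mol higher than counted from the separated molecules. The depth of the complex is no sharp number here: in a double-zeta basis close partners borrow each other's basis functions, and that lowers both the complex and the transition state by a few kcal/mol against the separated molecules.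

I now keep the geometries and change the method of the energy alone. I line the methods up side by side. On the geometries optimised at B3LYP-D3(BJ)/def2-SVP, the saddle point's and those of the minima on both sides, the barrier in electronic energy above the separated molecules in the gas phase comes to 14.1 kcal/mol at B3LYP-D3(BJ)/def2-SVP, 10.4 kcal/mol at PBE0-D3(BJ)/def2-SVP, 17.2 kcal/mol at ωB97X-D/def2-SVP and 17.2 kcal/mol at ωB97M-V/def2-TZVP.

I take them one at a time. Set against B3LYP-D3(BJ)/def2-SVP, PBE0-D3(BJ)/def2-SVP//B3LYP-D3(BJ)/def2-SVP lowers the barrier, counted from the separated molecules, by 3.7 kcal/mol; both barriers are in electronic energy in the gas phase. Set against B3LYP-D3(BJ)/def2-SVP, ωB97X-D/def2-SVP//B3LYP-D3(BJ)/def2-SVP raises the barrier, counted from the separated molecules, by 3.1 kcal/mol; both barriers are in electronic energy in the gas phase.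

That leaves the place where the step leads, the bridged product with its two nitrogen-nitrogen double bonds.

The path has a reaction energy of -34.6 kcal/mol in electronic energy between the minima at the two ends of the path at ωB97M-V/def2-TZVP//B3LYP-D3(BJ)/def2-SVP in the gas phase. The path also has a reaction energy of -32.7 kcal/mol in electronic energy between the minima at the two ends of the path at B3LYP-D3(BJ)/def2-SVP in the gas phase. The step has a reaction energy of -38.4 kcal/mol in electronic energy between the separate, relaxed molecules of the two sides at ωB97M-V/def2-TZVP//B3LYP-D3(BJ)/def2-SVP in the gas phase. The blind forecast of -18.0 kcal/mol for the reaction energy in electronic energy between the separate, relaxed molecules of the two sides at ωB97M-V/def2-TZVP//B3LYP-D3(BJ)/def2-SVP in the gas phase lies 20.4 kcal/mol over the calculated value.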